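Student: If someone has only the drawn structures of these two molecules, how high a barrier and what kind of transition state can they foresee, and what does the calculation then give?

Start with what the forecaster had in front of it. It saw the two reactants, the product, the list of bonds that change, the method and the medium. It saw no energy, no distance and no bond order. To name the molecules: partner A is `[CH2:6]=[C:9](C)[C:5](C)=[O:1]`, which bears O1, C5, C6 and C9, and partner B is `[CH:7]1=[CH:2]OCC1`, which bears C2 and C7. The whole reaction with its labels is `C[C:9](=[CH2:6])[C:5](C)=[O:1].C1C[CH:7]=[CH:2]O1>>C[C:9]1=[C:5](C)[O:1][C@H:7]2CCO[C@H:2]2[CH2:6]1`.

Read the drawings with me. In partner A the chain runs O1, C5, C9, C6, with a double bond at each end of it as drawn. In partner B the double bond lies between C2 and C7 inside a five-membered ring, and C2 is the carbon next to the ring oxygen. C6-C2 forms and O1-C7 forms. C5-O1 drops to a single bond, C6-C9 drops to a single bond, C2-C7 drops to a single bond, and C9-C5 rises to a double bond. The product holds a new six-membered ring joined to the old five-membered one.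

Now the forecast. The forecaster reasoned that partner A would be the electron-poor component and that partner B would be the electron-rich one. It reasoned that two polarised components should not build their two new bonds evenly. It expected C6-C2 to be the more developed of the two at the saddle point, since it thought of the methylene end C6 as the electrophilic terminus. The carbonyl oxygen was expected to approach C7 from a greater distance, so that O1-C7 would remain the longer contact. On the position of the saddle point, the forecaster argued that making two sigma bonds and a ring should release much energy, and that this should push the geometry toward the reactant side. For the barrier, the forecaster thought of an uncatalysed thermal reaction between neutral molecules, expected some added cost from the methyl group on C9, and assumed that part of the entropy loss would already be paid in the complex.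

Then the calculation, beginning with geometry. The reacting atoms form a ring of six atoms at the transition state, in the endo arrangement, and the path runs in one stage. For the carbon-carbon contact the optimised saddle point has a C6-C2 distance of 2.00 Å at the transition state. On that distance, the forecast of 2.05 Å for C6-C2 was 0.05 Å too long, which counts as a hit. The carbon-oxygen contact comes out as an O1-C7 distance of 2.17 Å. The forecast of 2.55 Å for O1-C7 was 0.38 Å too long.

How far have the bonds come at that point? A definition is needed here: by bond order is meant the Wiberg bond order in the IAO basis, by charge the IAO charge, at B3LYP-D3(BJ)/def2-SVP. By that measure C6-C2 has covered 47% of the way to its product bond order at the transition state, and O1-C7 has covered 31% of the way to its product bond order. As a single figure for both, on average the two forming bonds stand at 39% of their change in bond order. Concerning where the saddle point lies along the path, the blind forecast that the transition state would be early holds: the saddle point is early.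

The motion across the saddle point is a single imaginary frequency of 584i cm-1, and in it C6-C2 makes up 77% of the stretching of the two forming bonds in the imaginary mode. Electrons have also moved between the molecules: partner B has given up 0.18 e of charge at the transition state.

Last, the energies, and they need their convention: what follows is free energy (low modes after Grimme, 1 atm) at ωB97M-V/def2-TZVP on geometries from B3LYP-D3(BJ)/def2-SVP in the gas phase wherever nothing else is named, with each barrier counted from the complex of the two partners. The product side of the path is described by a reaction energy of -16.5 kcal/mol in free energy (low modes after Grimme, 1 atm) between the minima at the two ends of the path at ωB97M-V/def2-TZVP//B3LYP-D3(BJ)/def2-SVP in the gas phase. A look at where the cost arises is available in another kind of energy: the 18.6 kcal/mol of electronic energy to distort partner A, the 12.6 kcal/mol of electronic energy to distort partner B and the electronic interaction energy of -10.1 kcal/mol between them add up to the barrier of 21.1 kcal/mol in electronic energy above the separated molecules at B3LYP-D3(BJ)/def2-SVP in the gas phase. The quantity that you asked about is a barrier of 35.7 kcal/mol in free energy (low modes after Grimme, 1 atm) above the complex of the two partners at ωB97M-V/def2-TZVP//B3LYP-D3(BJ)/def2-SVP in the gas phase. Against this number, the blind forecast of 24.0 kcal/mol for the barrier in free energy (low modes after Grimme, 1 atm) above the complex of the two partners at ωB97M-V/def2-TZVP//B3LYP-D3(BJ)/def2-SVP in the gas phase was 11.7 kcal/mol too low.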